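Count the atoms yourself and take the drawing on trust only after that. At the reactant end of the path the molecule is an open chain. The reaction as drawn is `CC(=O)O/[C:9]([CH:2]=[CH2:8])=[CH:7]/[C:1](C)=[C:4]=O>>CC(=O)O[C:9]1=[CH:2][CH2:8][C:4](=O)[C:1](C)=[CH:7]1`.

Go along the chain. C4 is the central carbon of the ketene, double-bonded to C1 and to its oxygen. C1 carries a methyl group and is joined by a single bond to C7. C7 is double-bonded to C9. C9 carries the acetate group through an oxygen atom and is joined by a single bond to C2. C2 is double-bonded to C8, the methylene end of the chain.

The step drawn here, read from left to right, is a six-electron ring closure of a dienylketene to a cyclohexa-2,4-dienone.

Does the drawing close the ring it claims? C4, C8, C2, C9, C7 and C1 make six ring atoms, and one bond forms: C4-C8. In the drawn product C1-C7 and C9-C2 are double bonds, while C4-C1, C7-C9 and C2-C8 are single bonds. C4 is now a ring ketone carbon with its oxygen still on it. C8 keeps its two hydrogens, so no hydrogen moves in the drawing. The acetate group stays on C9 and the methyl group stays on C1.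

That is the structural account; the numbers need their terms. By bond order is meant the Wiberg bond order in the IAO basis. Barriers are counted from the minimum at the reactant end of the path; unless something else is named they are given in electronic energy, in the gas phase, at B3LYP-D3(BJ)/def2-SVP.

Where does the transition state lie? The transition state lies at 38% of the stretch of the path in which the bonds change.

What do C4 and C8 show at that point? At 38% of the stretch of the path in which the bonds change the electronic energy at B3LYP-D3(BJ)/def2-SVP in the gas phase is 6.5 kcal/mol above the minimum at the reactant end of the path, with C4-C8 at 2.25 Å (bond order 0.26).

How high is the barrier to closing C4-C8? The calculation arrives at a barrier of 6.5 kcal/mol in electronic energy above the minimum at the reactant end of the path at B3LYP-D3(BJ)/def2-SVP in the gas phase. A second level of theory gives a barrier of 10.5 kcal/mol in electronic energy above the minimum at the reactant end of the path at ωB97M-V/def2-TZVP//B3LYP-D3(BJ)/def2-SVP in the gas phase.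

And how far has the bond change come at the transition state? Judged by how far the bond change has come at the transition state, 25% (under 40% early, over 60% late), the transition state is early; the per cent of the stretch says where it lies on the way, which is another measure.

At what point does C4-C8 reach the middle of its own change? C4-C8 reaches half of its change at 55% of the stretch of the path in which the bonds change.

What is left of the gap between C4 and C8 at the last point worth checking? At 98% of the stretch of the path in which the bonds change the electronic energy at B3LYP-D3(BJ)/def2-SVP in the gas phase is 24.7 kcal/mol below the minimum at the reactant end of the path, with C4-C8 at 1.62 Å (bond order 0.92). At 98% of that stretch the path is not yet at its end: the energy there lies 10.2 kcal/mol above the minimum at the product end of the path. The step has a -34.9 kcal/mol reaction energy in electronic energy between the minima at the two ends of the path at B3LYP-D3(BJ)/def2-SVP in the gas phase.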